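`Fc1cc(F)cc([C:9]2=[CH:5][CH2:6][CH:2]=[CH:4][CH2:11]2)c1`

Which bonds are made and broken among H6, H11, C6 and C11 in `Fc1cc(F)cc([C:9]2=[CH:5][CH2:6][CH:2]=[CH:4][CH2:11]2)c1>>Fc1cc(F)cc(-[c:9]2[cH:5][cH:6][cH:2][cH:4][cH:11]2)c1.[H][H]`?

The step drawn here, read from left to right, is a loss of dihydrogen from a cyclohexa-1,4-diene to an arene.

One bond is new on the product side: H6-H11, between two hydrogens drawn on separate ring carbons on the left. Two bonds are gone: H6-C6 and C11-H11.

What is the molecule on the left? It is a six-membered carbon ring, with the atoms C9, C5, C6, C2, C4 and C11 in that order, and with C5-C9 and C4-C2 drawn as double bonds. A difluorophenyl group stands on C9, each of its two fluorine atoms meta to the link between the rings.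

What sits at the reacting carbons? C6 carries H6 and one further hydrogen, and is bonded to C5 and C2. C11 carries H11 and one further hydrogen, and is bonded to C4 and to C9, the carbon that bears the difluorophenyl group.

What stands on the right? Two molecules: dihydrogen and a difluorobiphenyl. In the biphenyl, the former diene ring is a benzene ring. C6-C5, C6-C2, C9-C11 and C11-C4, drawn single on the left, gain double-bond character. C5-C9 and C4-C2 are drawn aromatic on this side.

Each reaction energy is taken between the separate, relaxed molecules of the two sides; all energies are electronic energies in the gas phase; both levels are run on one set of geometries, from B3LYP-D3(BJ)/def2-SVP.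

For this step the calculation gives a reaction energy of -2.7 kcal/mol at B3LYP/def2-SVP and of -1.5 kcal/mol at B3LYP-D3(BJ)/def2-SVP: a shift of +1.2 kcal/mol.

Among the 117 steps counted for this class, the shift has a median of +1.3 kcal/mol, eight of ten from +1.2 kcal/mol to +1.9 kcal/mol; this step, one of those counted, lies at the lower end of that span.

On a further step of the class, the reaction energy at B3LYP-D3(BJ)/def2-SVP is estimated as the one at B3LYP/def2-SVP plus 1.3 kcal/mol, with a margin of 0.6 kcal/mol (how far the span above reaches from its median); such a margin covers the move from one level to the other and says nothing of the error left at the second.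

This step by the rule: -2.7 kcal/mol plus 1.3 kcal/mol comes to -1.4 kcal/mol; the calculation at B3LYP-D3(BJ)/def2-SVP has -1.5 kcal/mol, a gap of 0.1 kcal/mol, inside the margin.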